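On seeing the structures, the forecaster thought of a dipole adding across an alkene in one pass, with a five-membered ring as the outcome. What has to be settled before anything else is who is who: partner A is `[CH2:5]=[N+:4]=[N-:9]`, which bears N4, C5 and N9, and partner B is `[CH2:1]=[C:7](CO)C(=O)OC`, which bears C1 and C7. As drawn, C5-C1 forms and N9-C7 forms, and the product `COC(=O)[C@@:7]1(CO)[CH2:1][CH2:5][N:4]=[N:9]1` holds both new bonds in one ring. C7 carries the ester group and the hydroxymethyl group, while C1 is a plain methylene end.

From there the forecaster reasoned that the carbon end of the dipole would act as the nucleophile. It reasoned that the ester group should pull electron density out of the alkene, so that C1 should be the electrophilic end. The carbon-carbon contact was therefore expected to be the tighter one at the saddle point. The forecaster argued that the nitrogen end, closing onto a carbon that would become fully substituted, should stay further out. For the height of the barrier, the forecaster assumed that the ester carbonyl would keep its conjugation with the alkene and would steady the charge developing at C7. It thought that the hydroxymethyl group would add some cost and that organising the two partners would add a penalty of its own. The forecaster concluded that the saddle point should come before much bonding has happened, with the ring still open.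

How long are the two new bonds where the energy peaks? In the optimised structure, whose reacting atoms form a ring of five atoms and whose ester carbonyl is s-cis to the reacting alkene, one finds C5-C1 measuring 2.15 Å at the transition state. On this carbon-carbon distance, the forecast of 2.22 Å for C5-C1 came out 0.07 Å too long, which counts as a hit. The other closing contact shows N9-C7 measuring 2.49 Å. The forecast of 2.62 Å for N9-C7 came out 0.13 Å too long, which counts as a hit. For scale, the finished ring has C5-C1 measuring 1.54 Å at the product end of the path and N9-C7 measuring 1.52 Å.

Is this stationary point truly a saddle point, and what moves in it? The frequency analysis returns a single imaginary frequency of 417i cm-1, and of the stretching of the two forming bonds in the imaginary mode, C5-C1 makes up 77%.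

A distance alone does not say how much bonding there is, and a measure has to be named: the charges are IAO charges and the bond orders are of Wiberg's kind, in the IAO basis, at B3LYP-D3(BJ)/def2-SVP. By that measure the bond order of C5-C1 at the transition state, 0.39, is larger than that of N9-C7, 0.19. What of the alkene itself? The computed structure keeps a C1-C7 bond order of 1.52 at the transition state. Counted against the whole change, on average the two forming bonds stand at 30% of their change in bond order. Regarding the position of the saddle point along the path, the blind forecast that the transition state would be early holds: the saddle point is early.

How high is the climb, and from where is it counted? The convention comes before the number: unless something else is named, an energy here is a free energy (harmonic, 1 atm) at ωB97M-V/def2-TZVP on geometries from B3LYP-D3(BJ)/def2-SVP in the gas phase, and a barrier is counted from the complex of the two partners. The other end of the path needs a figure as well, and the calculation finds a reaction energy of -25.8 kcal/mol in free energy (harmonic, 1 atm) between the minima at the two ends of the path at ωB97M-V/def2-TZVP//B3LYP-D3(BJ)/def2-SVP in the gas phase. For the climb itself the result is a barrier in free energy (harmonic, 1 atm) above the complex of the two partners at ωB97M-V/def2-TZVP//B3LYP-D3(BJ)/def2-SVP in the gas phase that comes to 17.2 kcal/mol. Set against that number, the blind forecast of 22.0 kcal/mol for the barrier in free energy (harmonic, 1 atm) above the complex of the two partners at ωB97M-V/def2-TZVP//B3LYP-D3(BJ)/def2-SVP in the gas phase came out 4.8 kcal/mol too high.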